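I start from the drawing: `CC(=O)[C:6]#[N+:3][S-:9].COC[C:4](c1ncco1)=[O:7]>>COC[C@:4]1(c2ncco2)[C:6](C(C)=O)=[N:3][S:9][O:7]1`. In the left-hand partner, C6 bears an acetyl group and is tied by a triple bond to N3. N3 carries S9. N3 holds a formal plus charge and S9 a formal minus charge. In the other partner, C4 is a carbonyl carbon, double-bonded to O7. C4 also bears a methoxymethyl group and an oxazole ring. Now the right-hand side. C6-C4 forms. S9-O7 forms. C4-O7 drops to a single bond. C6-N3 is drawn as a double bond in the product. The product carries a five-membered ring.

As drawn, from left to right, this step is a 1,3-dipolar cycloaddition of a nitrile sulfide to a carbonyl group. This way round is one of two ways in which these two partners could add; calculation alone does not settle which way such partners take in an experiment.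

Now I need a height. How high is the saddle point? From which starting point do I count it? How far does the number move when I change the method? For all that comes, unless the sentence names something else, read every energy as electronic energy at ωB97M-V/def2-TZVP on geometries from B3LYP-D3(BJ)/def2-SVP in the gas phase and every barrier as measured from the separated molecules. The calculation gives this step a 17.3 kcal/mol barrier above the separated molecules, in electronic energy at ωB97M-V/def2-TZVP//B3LYP-D3(BJ)/def2-SVP in the gas phase.

That is one zero. The two partners also form a complex, a minimum of its own at the reactant end of the path. The same saddle point carries a 23.6 kcal/mol barrier above the complex of the two partners, in electronic energy at ωB97M-V/def2-TZVP//B3LYP-D3(BJ)/def2-SVP in the gas phase. How far apart do the two zeros lie at the method that made the geometries? Counted from the complex of the two partners the barrier in electronic energy at B3LYP-D3(BJ)/def2-SVP in the gas phase is 9.0 kcal/mol higher than counted from the separated molecules. One caution: in a basis of this size each partner borrows the other's basis functions once the two are close, which lowers the complex and the transition state by a few kcal/mol against the separated molecules (basis-set superposition).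

Next I hold the structures still and change the method. Keeping the structures of the saddle point and of the minima on both sides as B3LYP-D3(BJ)/def2-SVP gave them, the barrier in electronic energy above the separated molecules in the gas phase is 12.7 kcal/mol at B3LYP-D3(BJ)/def2-SVP, 20.4 kcal/mol at M06-2X/def2-TZVP, 11.9 kcal/mol at PBE0-D3(BJ)/def2-SVP and 17.3 kcal/mol at ωB97M-V/def2-TZVP. Each shift needs a reference, and I take them one at a time. With B3LYP-D3(BJ)/def2-SVP as the reference, M06-2X/def2-TZVP//B3LYP-D3(BJ)/def2-SVP gives a barrier, counted from the separated molecules, that is 7.7 kcal/mol higher, in electronic energy in the gas phase. I move on to the other one. With B3LYP-D3(BJ)/def2-SVP as the reference, PBE0-D3(BJ)/def2-SVP//B3LYP-D3(BJ)/def2-SVP moves the barrier, counted from the separated molecules, by no more than 0.8 kcal/mol, in electronic energy in the gas phase: the two values count as about the same.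

Last I put a continuum around the molecules. At B3LYP-D3(BJ)/def2-SVP, in electronic energy, a conductor-like polarizable continuum model of acetonitrile in place of the gas phase raises the barrier, counted from the separated molecules, by 2.1 kcal/mol. I repeat the question once more. At B3LYP-D3(BJ)/def2-SVP, in electronic energy, the SMD (solvation model based on density) continuum model of acetonitrile in place of the gas phase raises the barrier, counted from the separated molecules, by 3.7 kcal/mol. Then I change the medium. At B3LYP-D3(BJ)/def2-SVP, in electronic energy, a conductor-like polarizable continuum model of toluene in place of the gas phase raises the barrier, counted from the separated molecules, by 1.2 kcal/mol. Its partner model comes next. At B3LYP-D3(BJ)/def2-SVP, in electronic energy, the SMD (solvation model based on density) continuum model of toluene in place of the gas phase raises the barrier, counted from the separated molecules, by 3.4 kcal/mol.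

Where does the step lead? I go to the product end of the path. The calculation finds a reaction energy that comes to -7.5 kcal/mol between the minima at the two ends of the path, in electronic energy at B3LYP-D3(BJ)/def2-SVP in the gas phase. The step shows a reaction energy that comes to -21.8 kcal/mol between the minima at the two ends of the path, in electronic energy at ωB97M-V/def2-TZVP//B3LYP-D3(BJ)/def2-SVP in the gas phase.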